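`C=[C:8]([C:9](C)=O)[CH:1]=[C:7](N)N`

Two bonds do the work here. C9-C7 forms. C9-C8 breaks. I write the step out in full to keep the labels straight: `C=[C:8]([C:9](C)=O)[CH:1]=[C:7](N)N>>C=[C:8]=[CH:1][C:7](N)(N)[C:9](C)=O`.

I read the reactant `C=[C:8]([C:9](C)=O)[CH:1]=[C:7](N)N` atom by atom. C8 carries the acetyl carbon C9, a terminal methylene group and C1. C1 is double-bonded to C7, and C7 holds two amino groups. In the product `C=[C:8]=[CH:1][C:7](N)(N)[C:9](C)=O` the acetyl group stands on C7, beside both amino groups. It has left C8 and passed over C1. C8-C1 rises to a double bond. C7-C1 drops to a single bond. C8 keeps its double bond to the methylene carbon, so it now has two double bonds in a row.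

Which atoms take part at the saddle point? C9, C8, C1 and C7. There the reacting atoms form a ring of four atoms.

Now I need an energy, and a convention for it. I fix it once: energies are given in electronic energy at B3LYP-D3(BJ)/def2-SVP in the gas phase, unless something else is named, and a barrier is counted from the minimum at the reactant end of the path. The saddle point and the minima on both sides of it were optimised at that level. The other levels are single points on those structures.

What is open? How high is the barrier for moving the acetyl group across? By how much does the number differ when I leave the level of the geometries for each of the other two? I take them one at a time.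

I begin with the shifts. For the one, in electronic energy in the gas phase, the change from B3LYP-D3(BJ)/def2-SVP to M06-2X/def2-TZVP//B3LYP-D3(BJ)/def2-SVP raises the barrier, counted from the minimum at the reactant end of the path, by 2.0 kcal/mol. For the other, in electronic energy in the gas phase, the change from B3LYP-D3(BJ)/def2-SVP to ωB97M-V/def2-TZVP//B3LYP-D3(BJ)/def2-SVP raises the barrier, counted from the minimum at the reactant end of the path, by 2.5 kcal/mol.

Then the barriers themselves, in the same order of levels. Keeping the structures of the saddle point and of the minima on both sides as B3LYP-D3(BJ)/def2-SVP gave them, the barrier in electronic energy above the minimum at the reactant end of the path in the gas phase is 83.9 kcal/mol at B3LYP-D3(BJ)/def2-SVP, 86.0 kcal/mol at M06-2X/def2-TZVP and 86.4 kcal/mol at ωB97M-V/def2-TZVP.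

That leaves the two ends of the path. How does the product minimum stand against the reactant minimum? The calculation finds a reaction energy in electronic energy between the minima at the two ends of the path at B3LYP-D3(BJ)/def2-SVP in the gas phase that comes to 24.8 kcal/mol. On the same structures I get a reaction energy in electronic energy between the minima at the two ends of the path at M06-2X/def2-TZVP//B3LYP-D3(BJ)/def2-SVP in the gas phase that comes to 22.5 kcal/mol. The third value is a reaction energy in electronic energy between the minima at the two ends of the path at ωB97M-V/def2-TZVP//B3LYP-D3(BJ)/def2-SVP in the gas phase that comes to 21.5 kcal/mol.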